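`C=[C:6](N)[CH:1]1C=C[O+:4]=[C-:8]1`

Let us draw the small ring in which everything happens: at the saddle point the reacting atoms C1, C6 and C8 form a ring of three. The starting structure is `C=[C:6](N)[CH:1]1C=C[O+:4]=[C-:8]1`. C1 is the ring carbon that bears a hydrogen and the aminovinyl group, attached through C6. Next to C1 stands C8, drawn with a negative formal charge, and C8 is joined to O4, drawn with a positive one. The product is `C=[C:6](N)[c:8]1[o:4]cc[cH:1]1`, a furan in which C6 is attached to C8, the carbon beside the oxygen. So the substituent walks from one ring carbon to its neighbour: C6-C1 breaks and C8-C6 forms, all in the same step, and the formal charges of the drawing are gone at the end.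

We take the geometries as they are: the saddle point and the minima on both sides were optimised at B3LYP-D3(BJ)/def2-SVP in the gas phase, and every other level is a single point on those structures. What do we want to know? How high is the climb to that three-membered arrangement, and how does the answer move when we change the level?

A word on bookkeeping before any energy: unless something else is named, an energy here is an electronic energy at B3LYP-D3(BJ)/def2-SVP in the gas phase, and a barrier is counted from the minimum at the reactant end of the path. For the shift of the group the calculation gives a barrier in electronic energy above the minimum at the reactant end of the path at B3LYP-D3(BJ)/def2-SVP in the gas phase that comes to 17.2 kcal/mol. On the far side of the saddle point the calculation gives a reaction energy in electronic energy between the minima at the two ends of the path at B3LYP-D3(BJ)/def2-SVP in the gas phase that comes to -67.5 kcal/mol.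

Now we go through the other levels, one name at a time. With the next one the calculation gives a barrier in electronic energy above the minimum at the reactant end of the path at M06-2X/def2-TZVP//B3LYP-D3(BJ)/def2-SVP in the gas phase that comes to 15.7 kcal/mol. Set against the geometry's own level, going from B3LYP-D3(BJ)/def2-SVP to M06-2X/def2-TZVP//B3LYP-D3(BJ)/def2-SVP, in electronic energy in the gas phase, lowers the barrier, counted from the minimum at the reactant end of the path, by 1.5 kcal/mol. For the whole step it gives a reaction energy in electronic energy between the minima at the two ends of the path at M06-2X/def2-TZVP//B3LYP-D3(BJ)/def2-SVP in the gas phase that comes to -64.6 kcal/mol.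

Then the remaining level on our board. Here the calculation gives a barrier in electronic energy above the minimum at the reactant end of the path at ωB97M-V/def2-TZVP//B3LYP-D3(BJ)/def2-SVP in the gas phase that comes to 17.8 kcal/mol, and for the step a reaction energy in electronic energy between the minima at the two ends of the path at ωB97M-V/def2-TZVP//B3LYP-D3(BJ)/def2-SVP in the gas phase that comes to -61.5 kcal/mol. As for the shift, going from B3LYP-D3(BJ)/def2-SVP to ωB97M-V/def2-TZVP//B3LYP-D3(BJ)/def2-SVP, in electronic energy in the gas phase, moves the barrier, counted from the minimum at the reactant end of the path, by 0.7 kcal/mol, which counts as about the same.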